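`Fc1c(F)c(F)c(N2CC[C:1](=[O+:9][O-:7])CC2)c(F)c1F`

How much of the new C1-O7 bond has to exist at the top of the climb?

Let us put the step on the board as drawn: `Fc1c(F)c(F)c(N2CC[C:1](=[O+:9][O-:7])CC2)c(F)c1F>>Fc1c(F)c(F)c(N2CC[C:1]3(CC2)[O:7][O:9]3)c(F)c1F`. As drawn, from left to right, this step is a closure of a carbonyl oxide to a dioxirane.

We start on the left. The molecule carries a six-membered ring with one nitrogen, and that nitrogen bears a pentafluorophenyl group. Across the ring from the nitrogen stands C1, drawn with a double bond to O9. O9 carries a formal plus charge and is bonded to O7, which carries a formal minus charge. On the right, C1 is bonded to both oxygens, and the two oxygens are still bonded to each other. C1-O7 forms, and C1-O9 drops to a single bond. C1 stays in the nitrogen ring throughout.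

So we have some questions to settle. Is there an intermediate between the two ends? How close has O7 come to C1 at the saddle point? How much has each bond changed by then?

The path runs in one stage. The saddle point has a C1-O7 distance of 2.02 Å at the transition state, and we compare that with a C1-O7 distance of 1.40 Å at the product end of the path. As for how far the bonds have changed, charges are IAO charges and bond orders are Wiberg bond orders in the IAO basis, at B3LYP-D3(BJ)/def2-SVP. At the transition state we find a C1-O7 bond order of 0.34 at the transition state beside a C1-O9 bond order of 1.33. C1-O7 has made 5% of its change in bond order. The transition state is early.

Which end of the new bond shifts its charge on the way up? We begin with C1 with a charge of 0.29 e at the reactant end of the path and arrive at C1 with a charge of 0.42 e at the transition state. The other end begins as O7 with a charge of -0.46 e at the reactant end of the path and arrives as O7 with a charge of -0.45 e at the transition state.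

Now for the height of the climb. Before we read any energy, we note that the level is ωB97M-V/def2-TZVP//B3LYP-D3(BJ)/def2-SVP in the gas phase, the energies are given in free energy (harmonic, 1 atm) and a barrier is counted from the minimum at the reactant end of the path, unless something else is named. The calculation gives a barrier that comes to 19.5 kcal/mol above the minimum at the reactant end of the path, in free energy (harmonic, 1 atm) at ωB97M-V/def2-TZVP//B3LYP-D3(BJ)/def2-SVP in the gas phase. What does a continuum medium do to this climb? Going from the gas phase to the SMD (solvation model based on density) continuum model of acetonitrile at B3LYP-D3(BJ)/def2-SVP, in electronic energy, raises the barrier, counted from the reactant at its lowest located minimum, by 1.1 kcal/mol.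

And where does the step end? The closure comes out with a reaction energy of -23.9 kcal/mol between the minima at the two ends of the path, in free energy (harmonic, 1 atm) at ωB97M-V/def2-TZVP//B3LYP-D3(BJ)/def2-SVP in the gas phase.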